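Let us start with the bonds, and you can follow them by their labels in `C[CH:4](C)/[C:6](=[N:2]\[NH:8]N)[NH2:7]>>C[CH2:4]C.N/[N:8]=[N:2]/[C-:6]=[NH2+:7]`. Two bonds break: C4-C6 breaks, and N8-H8 breaks. One bond forms: C4-H8 is the new bond. What does that mean for the molecule? Look at `C[CH:4](C)/[C:6](=[N:2]\[NH:8]N)[NH2:7]`. C4 is the central carbon of an isopropyl group, and it is attached to C6. C6 carries the amino nitrogen N7 and is doubly bonded to N2. N2 is linked to N8, and N8 holds H8 and one further amino group. H8 leaves N8 and ends up on C4, while C4 lets go of C6.

What comes out? Two fragments. One is propane, `CCC`, the isopropyl group with H8 added. The other is `N/[N:8]=[N:2]/[C-:6]=[NH2+:7]`, drawn with a negative formal charge on C6 and a positive one on N7. In that drawing N8-N2 rises to a double bond and C6-N7 rises to a double bond, while C6-N2 drops to a single bond.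

Now you can put the questions. How high is the barrier for a step that cuts a carbon-carbon bond and moves a hydrogen atom in one go? What does the step cost from one end of the path to the other? And how does each answer depend on the level that is asked?

One convention before any number: energies are given in electronic energy at B3LYP-D3(BJ)/def2-SVP in the gas phase, unless something else is named, and a barrier is counted from the minimum at the reactant end of the path. The saddle point and the minima on both sides were optimised there. For the geometry's own level the calculation finds a barrier in electronic energy above the minimum at the reactant end of the path at B3LYP-D3(BJ)/def2-SVP in the gas phase that comes to 75.1 kcal/mol. Between the ends of the path lies a reaction energy of 36.0 kcal/mol in electronic energy between the minima at the two ends of the path at B3LYP-D3(BJ)/def2-SVP in the gas phase.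

What happens if you leave the dispersion term out? You then get a barrier in electronic energy above the minimum at the reactant end of the path at B3LYP/def2-SVP//B3LYP-D3(BJ)/def2-SVP in the gas phase that comes to 74.9 kcal/mol. Put as a shift, at B3LYP-D3(BJ)/def2-SVP, in electronic energy, the D3(BJ) dispersion term moves the barrier, counted from the minimum at the reactant end of the path, by 0.2 kcal/mol, which counts as about the same. The ends of the path are then separated by a reaction energy of 33.4 kcal/mol in electronic energy between the minima at the two ends of the path at B3LYP/def2-SVP//B3LYP-D3(BJ)/def2-SVP in the gas phase.

Next come the two levels with the other basis set, as single points. The first of them yields a barrier in electronic energy above the minimum at the reactant end of the path at M06-2X/def2-TZVP//B3LYP-D3(BJ)/def2-SVP in the gas phase that comes to 86.2 kcal/mol. As for the shift, set against B3LYP-D3(BJ)/def2-SVP, M06-2X/def2-TZVP//B3LYP-D3(BJ)/def2-SVP raises the barrier, counted from the minimum at the reactant end of the path, by 11.1 kcal/mol, both in electronic energy in the gas phase. With it goes a reaction energy of 43.3 kcal/mol in electronic energy between the minima at the two ends of the path at M06-2X/def2-TZVP//B3LYP-D3(BJ)/def2-SVP in the gas phase.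

And the final level? Its answer is a barrier in electronic energy above the minimum at the reactant end of the path at ωB97M-V/def2-TZVP//B3LYP-D3(BJ)/def2-SVP in the gas phase that comes to 86.1 kcal/mol. For the two ends it has a reaction energy of 42.1 kcal/mol in electronic energy between the minima at the two ends of the path at ωB97M-V/def2-TZVP//B3LYP-D3(BJ)/def2-SVP in the gas phase. As for its shift, set against B3LYP-D3(BJ)/def2-SVP, ωB97M-V/def2-TZVP//B3LYP-D3(BJ)/def2-SVP raises the barrier, counted from the minimum at the reactant end of the path, by 11.0 kcal/mol, both in electronic energy in the gas phase.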